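In `C[C@@H:4]1[C:7](c2ccoc2)=[CH:5][CH2:2][S:3]1(=O)=O>>C/[CH:4]=[C:7](/c1ccoc1)[CH:5]=[CH2:2].O=[S:3]=O` the bonds that have to break are C4-S3 and C2-S3, while C4-C7 and C5-C2 have to become double bonds and C7-C5 has to become a single bond. The step drawn here, read from left to right, is a cheletropic loss of sulfur dioxide from a 3-sulfolene to a diene.

The starting material is a five-membered ring of S3, C4, C7, C5 and C2. S3 is the sulfur of a sulfone: it carries two oxygens and is bonded to the two carbons C4 and C2. C2 is a plain methylene, joined to S3 and C5. C4 is the substituted carbon on sulfur: it bears a methyl group and one hydrogen, and it is a stereocentre as drawn. C7 is the ring carbon next to C4; it bears a furan ring, attached through a beta carbon of the furan, and it is doubly bonded to C5. C5 bears one hydrogen. The ring double bond therefore lies between the two ring carbons that have no bond to sulfur. The two oxygens on S3 and the furan ring stay as drawn on both sides of the arrow, and the methyl group stays on C4.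

Both carbon-sulfur bonds belong to the same sulfur, so S3 departs with its two oxygens as sulfur dioxide, a separate molecule, and the ring is gone. What is new in the open-chain product is the pair of double bonds C4-C7 and C5-C2, joined by the single bond C7-C5. C2 is now a terminal methylene. C4 is no longer a stereocentre: it bears its methyl group and hydrogen on a double bond drawn with the methyl group on the same side as C5 and across from the furan ring.

Both barriers are electronic energies in the gas phase, counted from the reactant at its lowest located minimum, on geometries from B3LYP-D3(BJ)/def2-SVP. This step's barrier reads 23.4 kcal/mol at B3LYP/def2-SVP and 23.5 kcal/mol at B3LYP-D3(BJ)/def2-SVP, a move by +0.1 kcal/mol. That move has a median of 0.0 kcal/mol in its class (477 steps computed alike) and runs from -1.0 kcal/mol to +1.1 kcal/mol in eight of ten: this step lies inside that span. A small median move, 0.0 kcal/mol: on a next step of this class computed alike allow for 1.1 kcal/mol around the barrier at B3LYP/def2-SVP with the median added: so near the sum came to the barrier at B3LYP-D3(BJ)/def2-SVP in eight of ten or more of these steps. Held against this step: the sum, 23.4 kcal/mol, lies 0.1 kcal/mol from the barrier at B3LYP-D3(BJ)/def2-SVP, 23.5 kcal/mol: inside the allowance. This step's barrier is better taken from ωB97M-V/def2-TZVP, which on the same geometries gives 38.5 kcal/mol.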